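Two bonds are at stake in `c1cc(Oc2cnc(NC(=O)c3[c:8]([O-:6])nn4ccccc43)cc2)ccc1.C=C[CH2:1][Br:9]>>c1cccn2n[c:8]([O:6][CH2:1]C=C)c(c21)C(Nc1ncc(cc1)Oc1ccccc1)=O.[Br-:9]`: O6-C1 forms and C1-Br9 breaks. The change drawn is a substitution of halide by an aryloxide.

What surrounds the reacting atoms? O6 bears the formal negative charge and is bonded to C8. C8 belongs to a five-membered ring, which shares a nitrogen and a carbon with a six-membered ring. Its neighbours in that ring are a nitrogen and the carbon that carries the amide group. The amide nitrogen bears a pyridine ring with a phenoxy group on it. C1 is the methylene carbon of the allyl bromide, bonded to Br9 and to the vinyl group.

How do O6, C1 and Br9 stand to one another at the transition state? The optimised structure shows O6-C1-Br9 at 167° at the saddle point.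

How long are the two reacting bonds? The calculation returns C1-Br9 at 1.98 Å at the start of the path, beside 2.01 Å for O6-C1 and 2.53 Å for C1-Br9 in the transition structure. For the new bond in the product, the value is O6-C1 at 1.47 Å at the product end of the path.

The drawing names the bonds that change and leaves open how far each has changed. For the bond orders, charges and Wiberg bond orders come from GFN2-xTB. The saddle point carries O6-C1 with a bond order of 0.31 at the transition state and C1-Br9 with a bond order of 0.44.

What of C8-O6, drawn single on both sides? The computed geometry gives C8-O6 with a bond order of 1.32.

Which partner gives up charge? The substrate has given up charge at the saddle point, and the allyl bromide has taken up charge at the saddle point.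

How high is the step?

OrbMol v2 (a neural network potential) provided the coordinates and energies. For the energies, counting starts at the two partners' complex, with gas-phase electronic energy, where nothing else is named. The step has a 14.8 kcal/mol barrier. The path was followed from a single starting conformer. The potential imitates ωB97M-V/def2-TZVPD.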